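`C[C:3]1=[N:2][C:5](N)=[C:7](C)C1`

Methyl groups sit on C3 and C7 and an amino group sits on C5 in the drawn reaction, `C[C:3]1=[N:2][C:5](N)=[C:7](C)C1>>C[C:3]12C[C:7]1(C)[C:5](N)=[N:2]2`. A carbon-carbon bond forms, a carbon-nitrogen single bond becomes a double bond, a carbon-carbon double bond becomes a single bond and a carbon-nitrogen double bond becomes a single bond: this step and the other members of its class, steps that start from one molecule, taken from a public data set and computed anew, share this pattern of bonds. In the steps of one class the same bonds change and the same ones share an atom; the members have at most 10 non-hydrogen atoms. The reactant is one neutral molecule built on a five-membered ring of four carbon atoms and one nitrogen atom. N2 carries no substituent and stands between C3 and C5, double-bonded to C3 and single-bonded to C5. C5 is double-bonded to C7, so the labelled atoms form a run of alternating double and single bonds from C3 to C7. The fifth ring atom is a methylene carbon joined to both C3 and C7. The C3-C7 bond forms between the two ends of that run. The C5-C7 bond drops to a single bond, the C5-N2 bond rises to a double bond, and the C3-N2 bond drops to a single bond. The product is bicyclic: the C3-C7 bond is shared by a three-membered ring of C3, C7 and the methylene carbon and a four-membered ring of C3, C7, C5 and N2. C3 now has four single bonds, and so has C7; C5, with its amino group, is the carbon of the carbon-nitrogen double bond. One level throughout, B3LYP-D3(BJ)/def2-SVP, gas phase, geometries and harmonic frequencies included; in this class one molecule passes through the saddle point; each barrier is taken from the minimum at the reactant end of the path. Vibrations keep half a quantum each even at absolute zero: the zero-point energy; its change on the way to the saddle point goes into the barrier. The electronic barrier of this step, 62.5 kcal/mol, becomes 60.7 kcal/mol with zero-point energy: the correction amounts to -1.8 kcal/mol. 190 steps counted for the class: a median correction of -0.9 kcal/mol, four in five between -1.7 kcal/mol and -0.4 kcal/mol; this step's correction lies under that range. The rule to carry over: electronic barrier less 0.9 kcal/mol gives the barrier with zero-point energy, within 0.8 kcal/mol for at least four in five counted steps. On this step the rule predicts 61.6 kcal/mol, the calculation finds 60.7 kcal/mol, 0.9 kcal/mol away, outside the margin.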